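Let us put on the board only what the forecaster could see: the two reactants, `[NH:2]=[CH2:5]` and `C/[C:9](=[N:1]/[H])[OH:8]`, the two products, `[CH3:5][NH:2][OH:8]` and `C[C:9]#[N:1]`, and the list of bonds that change. No energy and no geometry of the saddle point was in view.

We read the drawing together. H1 sits on N1 in the reactant and on C5 in the product, so H1-N1 breaks and C5-H1 forms. The hydroxyl oxygen O8 sits on C9 in the reactant and on N2 in the product, so O8-C9 breaks and N2-O8 forms. C9 and N1 are drawn with a double bond on the left and a triple bond on the right. C5 and N2 are drawn with a double bond on the left and a single bond on the right. If we count round the reacting atoms, we get N1, H1, C5, N2, O8, C9: a ring of six.

Now the reasoning from the structures alone. The forecaster reasoned that a strong carbon-oxygen bond is given up for a weak nitrogen-oxygen bond. It thought that the exchange of the two bonds to hydrogen should roughly balance, and that the new triple bond should help only in part. The forecaster concluded that the products should lie above the reactants. From this it inferred that the transition state would be high in energy and late. The forecaster pictured the carbon-oxygen bond as strongly stretched there, and it expected the oxygen to be close to its new nitrogen and the hydrogen to be close to its new carbon. The forecaster argued that no group on either partner could stabilise charge, and that the medium would give no assistance.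

We turn to the geometry of the saddle point. The calculation gives C5-H1 at 1.33 Å and N2-O8 at 2.09 Å and H1-N1 at 1.32 Å and O8-C9 at 2.20 Å at the transition state.

For the question of how much each bond has changed we need a definition: the bond orders are of Wiberg's kind, in the IAO basis and the charges are IAO charges, at B3LYP-D3(BJ)/def2-SVP on the data set's geometries. With that in hand we take the two breaking bonds: H1-N1 has made 56% of its change in bond order at the transition state, and O8-C9 has made 78% of its change in bond order. For the two forming bonds: C5-H1 has made 46% of its change in bond order, and N2-O8 has made 48% of its change in bond order. Setting the oxygen's old bond beside its new one, O8-C9 is further along than N2-O8 at the transition state. The calculation puts a charge of -0.70 e on O8 at the transition state, and next to it a charge of 0.30 e on C9. Over the whole ring, on average the four forming and breaking bonds stand at 57% of their change in bond order, and the calculation gives a synchronicity of 0.88 at the transition state.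

Now we need energies, and a convention for them: barriers are counted from the separate reactants, each as the data set optimised it on its own; unless something else is named they are given in electronic energy, in the gas phase, at B3LYP-D3/TZVP. The saddle point and the energies, at B3LYP-D3/TZVP, come from the RGD1 data set, which assigned the saddle point to this reaction with a trained classifier and reports no path followed from it at a DFT level; ours, on the data set's geometries, are the bond orders and charges, at B3LYP-D3(BJ)/def2-SVP. The calculation gives a barrier in electronic energy at B3LYP-D3/TZVP in the gas phase (above the separate reactants, each as the data set optimised it on its own) that comes to 86.4 kcal/mol. Between the two sides it gives a 29.4 kcal/mol reaction energy in electronic energy at B3LYP-D3/TZVP in the gas phase (between the molecules of the two sides, each as the data set optimised it on its own). For the way back it gives a 57.1 kcal/mol reverse barrier in electronic energy at B3LYP-D3/TZVP in the gas phase (above the separate products, each as the data set optimised it on its own).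

That leaves the verdicts, item by item. On the height: the blind forecast of 52.0 kcal/mol for the barrier in electronic energy at B3LYP-D3/TZVP in the gas phase (above the separate reactants, each as the data set optimised it on its own) was 34.4 kcal/mol too low. On the bond to hydrogen: the blind forecast of 1.35 Å for C5-H1 at the transition state was 0.02 Å too long, which counts as a hit. On the bond from nitrogen to oxygen: the forecast of 1.80 Å for N2-O8 was 0.29 Å too short. On the position of the saddle point: the blind forecast that the transition state would be late does not hold: this is a central transition state. A second calculation, at the more reliable ωB97M-V/def2-TZVP//B3LYP-D3(BJ)/def2-SVP and with each molecule at its lowest located minimum, gives this step a forward barrier of 95.5 kcal/mol.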